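`CC[C:3]#[N+:4][CH2-:9].CCC[C:7]#[N:1]`

Bonds to make: C3-C7 and C9-N1, in `CC[C:3]#[N+:4][CH2-:9].CCC[C:7]#[N:1]>>CCC[C:7]1=[N:1][CH2:9][N:4]=[C:3]1CC`. No bond is drawn as breaking. As drawn, from left to right, this step is a 1,3-dipolar cycloaddition of a nitrile ylide to a nitrile. The left side holds two molecules. The nitrile ylide `[CH2-:9][N+:4]#[C:3]CC` is a three-atom chain, C3, N4, C9: C3 carries an ethyl group and is triple-bonded to N4, N4 has the formal plus charge, and C9 is a methylene end with the formal minus charge. Its partner `CCC[C:7]#[N:1]` is butanenitrile: C7 carries a propyl group and is triple-bonded to N1. The right side holds one molecule, `CCC[C:7]1=[N:1][CH2:9][N:4]=[C:3]1CC`, a five-membered ring of three carbons and two nitrogens with no formal charges. C3-C7 is a new carbon-carbon bond, between the ring carbons bearing the ethyl and propyl groups. C9-N1 is a new bond from the methylene end to the nitrile nitrogen, and C9 stands between N1 and N4 as the ring's saturated carbon. C7-N1, triple in the nitrile, is drawn double in the ring. Between C3 and N4 the drawing likewise has a double bond where the ylide has a triple one. Only the level of the energy changes: the geometries are those of B3LYP-D3(BJ)/def2-SVP; each reaction energy is taken between the separate, relaxed molecules of the two sides; the energies are electronic, in the gas phase. This step's reaction energy is -61.7 kcal/mol at B3LYP-D3(BJ)/def2-SVP and -64.4 kcal/mol at ωB97M-V/def2-TZVP; that is a shift of -2.7 kcal/mol. Over 39 counted steps of this class, the same change of level shifts the reaction energy by -2.9 kcal/mol in the median, by -3.7 kcal/mol to -2.3 kcal/mol in eight of ten; this step, one of those counted, lies inside that span. As to a further step of the class, the class's rule gives its reaction energy at ωB97M-V/def2-TZVP as the one at B3LYP-D3(BJ)/def2-SVP less 2.9 kcal/mol; the margin is 0.8 kcal/mol, that span's farthest reach from its median; what the margin covers is the shift's spread among the counted steps, not the error of either level. Worked on this step, -61.7 kcal/mol less 2.9 kcal/mol makes -64.6 kcal/mol; the value computed at ωB97M-V/def2-TZVP is -64.4 kcal/mol; 0.2 kcal/mol apart, inside the margin.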